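The 4-cyanophenyl member: `[BH3-:7][NH3+:9].COC[C:4](c1ccc(C#N)cc1)=[O:8]>>[BH2:7][NH2:9].COC[C@H:4](c1ccc(C#N)cc1)[OH:8]`

The 4-fluorophenyl member: `[BH3-:7][NH3+:9].COC[C:4](c1ccc(F)cc1)=[O:8]>>[BH2:7][NH2:9].COC[C@@H:4](c1ccc(F)cc1)[OH:8]`

One class holds both reactions shown: taken from left to right as drawn, either one is a transfer of two hydrogens from an amine borane to a carbonyl group.

Same in both reactions: the amine borane on the left-hand side, and a partner in which a phenyl ring and a methoxymethyl group are both bonded to the carbonyl carbon C4. On the left, C4 is double-bonded to O8. B7 carries three hydrogens, among them H7, and N9 carries three, among them H9; B7 bears a formal negative charge and N9 a formal positive one. Each left-hand side is two molecules, the amine borane and a ketone. Each right-hand side is also two molecules: an alcohol, and a boron-nitrogen compound with two hydrogens on B7 and two on N9, neither atom charged as drawn.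

The bonds, once for both members: H7-C4 and H9-O8 are new on the right-hand side, while B7-H7 and H9-N9 are gone. C4-O8 drops to a single bond. O8 is now a hydroxy oxygen, and C4 is drawn with a defined configuration.

The one changed group is the substituent on the ring, para to the ring carbon bonded to C4: a cyano group in the 4-cyanophenyl member, a fluorine atom in the 4-fluorophenyl member. That ring position carries no atom label and is distinct from the labelled C4. On each side the group stands further off, with the ring between it and C4, on the ketone on the left and on the alcohol on the right.

Which member has the lower, that is the more negative, reaction energy is said only for differences above 1.0 kcal/mol; either member's reaction energy is a difference between the separate, relaxed molecules of the two sides: right-hand side less left-hand side; the same structures, those optimised in the gas phase, are used in both media; neither the kind of energy nor the level changes: each number is an electronic reaction energy at B3LYP-D3(BJ)/def2-SVP.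

In the gas phase the 4-cyanophenyl member shows a reaction energy of -19.8 kcal/mol, the 4-fluorophenyl member one of -17.6 kcal/mol; the two differ by 2.2 kcal/mol, with the 4-cyanophenyl member the lower.

Taken in a conductor-like polarizable continuum model of toluene, the reaction energy is -14.4 kcal/mol in the 4-cyanophenyl member's case and -11.9 kcal/mol in the 4-fluorophenyl member's; the 4-cyanophenyl member's reaction energy is the lower of the two, by 2.5 kcal/mol.

The 4-fluorophenyl member's reaction energy less the 4-cyanophenyl member's equals the energy of an exchange on paper, in which the 4-fluorophenyl member's reaction runs forwards and the 4-cyanophenyl member's backwards.

Putting the conductor-like model of toluene in place of the gas phase shifts the 4-cyanophenyl member's reaction energy by +5.4 kcal/mol and the 4-fluorophenyl member's by +5.7 kcal/mol; the difference between the two changes by 0.3 kcal/mol, from +2.2 kcal/mol to +2.5 kcal/mol.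

In this class, where 271 pairs of 249 reactions are counted, this change of medium shifts a reaction energy by 5.8 kcal/mol and the difference within a pair by 0.4 kcal/mol, median sizes; in eight pairs out of ten the difference changes by at most 0.7 kcal/mol; for the 198 pairs that can be ranked in the gas phase, the ranking in the conductor-like model of toluene is the same in 190, reversed in none and too close to call in 8; this pair is part of that count.

If the pair is a new one of this class, the difference in the conductor-like model of toluene can be put equal to the one in the gas phase, a rule that is off by 0.7 kcal/mol or less eight times out of ten; the ranking is kept in 190 of 198 ranked pairs; one reaction energy alone shifts by 5.8 kcal/mol in the median, at least double the 0.4 kcal/mol of a difference; the accuracy of the continuum model is not what these counts test.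

Held against that rule, this pair's difference changes by 0.3 kcal/mol, within the rule's 0.7 kcal/mol; in the gas phase as in the conductor-like model of toluene, the lower reaction energy belongs to the 4-cyanophenyl member.

How often such an estimate holds was counted on some computed cases of the class; for further cases it may hold less often.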